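`C/[C:4](=[CH:2]\COC[CH:6]=[CH2:5])[CH:1]=[CH2:7]`

A: Start with the groups. C4 carries a methyl group and is joined to C1, and C1 and C7 make up a vinyl group. C2 is double-bonded to C4 and bears a methylene group. That methylene group leads through an oxygen atom and a second methylene group to C6, which is double-bonded to the terminal C5. The step is drawn as `C/[C:4](=[CH:2]\COC[CH:6]=[CH2:5])[CH:1]=[CH2:7]>>C[C:4]1=[CH:1][CH2:7][CH2:5][C@H:6]2COC[C@H:2]21`.

B: And what kind of step is that?

A: The step drawn here, read from left to right, is an intramolecular Diels-Alder reaction.

B: Which bonds are involved?

A: Two bonds form, C2-C6 and C7-C5. C4-C1 rises to a double bond. C2-C4, C1-C7 and C6-C5 each drop to a single bond. The drawn product holds a five-membered ring with the oxygen atom in it, fused to a six-membered ring.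

B: What would one expect from these structures alone?

A: The forecaster reasoned that the short tether would hold C2 and C6 close in the reactant. It expected C2-C6 to change before C7-C5 along the path. It thought the methyl group on C4 would favour early development at C2.

B: And the height of the climb?

A: The forecaster judged that the unactivated alkene C6-C5 would pair poorly with the diene. It expected that poor pairing to keep the barrier from being low.

B: And the shape of the path?

A: Both bonds should advance in one elementary event with no intermediate, so the path should run in one stage. The forecaster pictured six-centre delocalization at the saddle point, and it expected a central transition state.

B: Then let us walk the path. What do the energies and bond orders refer to?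

A: Unless the sentence names something else, read every energy as electronic energy at B3LYP-D3(BJ)/def2-SVP in the gas phase and every barrier as measured from the minimum at the reactant end of the path. For the bonds, by bond order is meant the Wiberg bond order in the IAO basis.

B: Which bonds do we watch on the climb?

A: C2-C6 and C7-C5. At 48% of the stretch of the path in which the bonds change, the electronic energy at B3LYP-D3(BJ)/def2-SVP in the gas phase is 18.0 kcal/mol above the minimum at the reactant end of the path, with C2-C6 at 2.26 Å (bond order 0.30), C7-C5 at 2.30 Å (0.34).

B: Where does the transition state lie?

A: The transition state lies at 48% of the stretch of the path in which the bonds change. The blind forecast that the transition state would be central does not hold: the two forming bonds have made 33% of their change in bond order at the transition state, on average: by that measure (under 40% early, over 60% late) it is early; where it lies on the way, in per cent of the stretch, is another measure.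

B: Do the two new bonds change together or one after the other?

A: At the transition state, C7-C5 and C2-C6 are about equally far along. The blind forecast that C2-C6 would change before C7-C5 along the path does not hold: along the path C7-C5 and C2-C6 change together. The forecast that the path would run in one stage holds: the path has a single stage.

B: How high is the barrier?

A: The calculation offers a barrier that comes to 23.0 kcal/mol above the minimum at the reactant end of the path, in electronic energy at ωB97M-V/def2-TZVP//B3LYP-D3(BJ)/def2-SVP in the gas phase. The path itself has a barrier that comes to 18.0 kcal/mol above the minimum at the reactant end of the path, in electronic energy at B3LYP-D3(BJ)/def2-SVP in the gas phase. The blind forecast of 23.0 kcal/mol for the barrier in electronic energy above the minimum at the reactant end of the path at B3LYP-D3(BJ)/def2-SVP in the gas phase proved 5.0 kcal/mol too high.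

B: What do C2-C6 and C7-C5 look like beyond the saddle point?

A: At 97% of the stretch of the path in which the bonds change, the electronic energy at B3LYP-D3(BJ)/def2-SVP in the gas phase is 23.9 kcal/mol below the minimum at the reactant end of the path, with C2-C6 at 1.72 Å (bond order 0.89), C7-C5 at 1.70 Å (0.95). The path goes on beyond the point at 97% of that stretch: the energy there is still 13.7 kcal/mol above the minimum at the product end of the path. The step has a -37.6 kcal/mol reaction energy between the minima at the two ends of the path, in electronic energy at B3LYP-D3(BJ)/def2-SVP in the gas phase.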